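`CCc1cccc(-[c:4]2[n:2][s:3][c:6](=O)[o:1]2)c1`

A phenyl ring carrying an ethyl group meta to its point of attachment sits on C4 of a five-membered heterocycle, whose ring atoms run in the order C4, N2, S3, C6, O1. C4 thus holds the aryl group and stands between N2 and O1. C6 stands between S3 and O1 and carries a carbonyl oxygen outside the ring. S3 has two ring neighbours, N2 and C6, and holds no substituent; N2 has two ring neighbours, C4 and S3, and holds none either. The reaction as drawn is `CCc1cccc(-[c:4]2[n:2][s:3][c:6](=O)[o:1]2)c1>>CCc1cccc([C:4]#[N+:2][S-:3])c1.O=[C:6]=[O:1]`. Reading across the arrow, two ring bonds must break, C4-O1 and S3-C6, and these two cuts divide the ring into two fragments. One fragment is carbon dioxide: C6 departs with O1 and with its carbonyl oxygen, and O1, once bonded to two carbons, is now bonded to C6 alone, so C6-O1 is drawn as a double bond. The other fragment keeps the aryl group on an unbranched chain of C4, N2 and S3. In it C4-N2 is drawn as a triple bond, with a formal positive charge on N2 and a formal negative charge on S3. No new pair of atoms becomes bonded, since every bond in the two products is already present in the ring molecule. The aryl ring and its ethyl group pass through unchanged as drawn, attached at C4. Between the one ring molecule and the two fragments lies a single saddle point. How high is it?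

Each number in a solvent rests on single points at the gas-phase geometries, in electronic energy at B3LYP-D3(BJ)/def2-SVP, and is set against the gas phase; the barrier is counted from the minimum at the reactant end of the path; up to 0.5 kcal/mol counts as about the same. For this ring fragmentation the calculation finds a barrier of 33.5 kcal/mol in the gas phase. In acetonitrile the conductor-like model lowers the barrier by 1.2 kcal/mol and SMD lowers it by 1.6 kcal/mol. In toluene the conductor-like model lowers the barrier by 0.6 kcal/mol and SMD lowers it by 0.9 kcal/mol. Acetonitrile leaves the barrier 0.6 kcal/mol below where toluene leaves it, both in the conductor-like model. By charge is meant the IAO charge. The labelled atoms are the ring atoms of the reactant as drawn, C4, N2, S3, C6 and O1; at them C4-O1 and S3-C6 break, while C4-N2 and C6-O1 gain bond order. At the transition state the labelled atoms bear 0.19 e less charge, signs aside, than at the reactant end of the path. Of every 100 steps computed alike whose labelled atoms bear over 0.10 e less charge, signs aside, at the transition state, acetonitrile in the conductor-like model lowers the barrier in 31, leaves it about the same in 36 and raises it in 33: this step is one of the 31 with the lower barrier; in SMD acetonitrile lowers this step's barrier. B3LYP-D3(BJ)/def2-SVP puts this step's gas-phase barrier too low: on the same geometries ωB97M-V/def2-TZVP gives 41.1 kcal/mol.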